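The groups around the reacting atoms can be read from the labelled structures: `CC/[N:1]=[C:2](\c1ccncc1)[N:3](C)[C:9](C)=O>>CC[N:1](/[C:2](c1ccncc1)=[N:3]/C)[C:9](C)=O`. As drawn, from left to right, this step is a 1,3-shift of an acyl group between the two nitrogens of an amidine.

What does the reactant carry at these atoms? N1 bears an ethyl group and is doubly bonded to C2. C2 is the amidine carbon: beside its two nitrogens it bears a pyridine ring, joined through the ring carbon opposite the ring nitrogen. N3 is singly bonded to C2 and bears a methyl group and an acetyl group. C9 is the carbonyl carbon of that acetyl group, with its own methyl group and its doubly bonded oxygen.

What stays as it is? Reactant and product hold the same atoms and are isomers, and neither structure carries a formal charge. The pyridine ring, the ethyl group, the methyl group on N3, and the methyl group and oxygen on C9 stand on both sides as drawn, each on the atom that bore it in the reactant.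

Which bonds change? At C9, the bond C9-N1 forms and C9-N3 breaks. Between the nitrogens and C2, N3-C2 rises to a double bond and C2-N1 drops to a single bond.

What does each reacting atom bear in the product? N1 carries three carbons, those of the ethyl group, C2 and C9, each by a single bond. N3 carries its methyl group and its double bond to C2. C2 carries the pyridine ring beside those two nitrogens. C9 is now the carbonyl carbon of an acetyl group on N1, the nitrogen with the ethyl group.

Both barriers are electronic energies in the gas phase, counted from the reactant at its lowest located minimum, on geometries from B3LYP-D3(BJ)/def2-SVP. 29.7 kcal/mol at B3LYP/def2-SVP, 30.6 kcal/mol at B3LYP-D3(BJ)/def2-SVP: this step's barrier moves by +0.9 kcal/mol between the two. The 51 steps of its class computed alike show 0.0 kcal/mol in the median for that change, eight of ten between -0.8 kcal/mol and +0.8 kcal/mol: this step lies over the upper end of that span. Between B3LYP/def2-SVP and B3LYP-D3(BJ)/def2-SVP the class's median move is small, 0.0 kcal/mol: on a next step of this class computed alike it is the allowance that counts: 0.8 kcal/mol around the barrier at B3LYP/def2-SVP with the median added, as in eight of ten or more of these steps. On this step itself 29.7 kcal/mol with the median added gives 29.7 kcal/mol, 0.9 kcal/mol from the 30.6 kcal/mol at B3LYP-D3(BJ)/def2-SVP: outside that allowance; without the median added the miss is 0.9 kcal/mol; this step is itself among the 51 steps counted.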